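In `Fc1c(F)c(F)c(N2CC[C:6](=[O+:9][O-:4])CC2)c(F)c1F>>Fc1c(F)c(F)c(N2CC[C:6]3(CC2)[O:4][O:9]3)c(F)c1F`, C6-O4 forms and C6-O9 drops to a single bond. As a chemist who makes molecules, I read the rest of the drawing from there. C6 belongs to a six-membered ring and stands opposite the ring nitrogen, and that nitrogen carries the pentafluorophenyl group. On the left, O9 has the formal positive charge and O4, at the end of the chain, the formal negative charge. On the right, both formal charges are gone, and the product has a three-membered ring of one carbon and two oxygens. The oxygen-oxygen bond is drawn single on both sides.

As drawn, from left to right, this step is a closure of a carbonyl oxide to a dioxirane.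

The saddle point and the minima on both sides were optimised at B3LYP-D3(BJ)/def2-SVP, and every other level is a single point on those geometries. How high is the barrier at each level, and how far apart are the numbers? For the energies that come next, unless something else is named, barriers are counted from the reactant at its lowest located minimum and given in electronic energy, in the gas phase, at B3LYP-D3(BJ)/def2-SVP.

I take the shifts one functional after another, and one basis set after another. For the first single point, set against B3LYP-D3(BJ)/def2-SVP, B3LYP-D3(BJ)/6-31G(d)//B3LYP-D3(BJ)/def2-SVP lowers the barrier, counted from the reactant at its lowest located minimum, by 1.6 kcal/mol; both barriers are in electronic energy in the gas phase. Next in line, set against B3LYP-D3(BJ)/def2-SVP, B3LYP-D3(BJ)/def2-TZVP//B3LYP-D3(BJ)/def2-SVP lowers the barrier, counted from the reactant at its lowest located minimum, by 1.1 kcal/mol; both barriers are in electronic energy in the gas phase. Turning to a second functional, set against B3LYP-D3(BJ)/def2-SVP, M06-2X/6-31G(d)//B3LYP-D3(BJ)/def2-SVP moves the barrier, counted from the reactant at its lowest located minimum, by 0.5 kcal/mol: the two values count as about the same; both barriers are in electronic energy in the gas phase. With its other basis set, set against B3LYP-D3(BJ)/def2-SVP, M06-2X/6-311+G(d,p)//B3LYP-D3(BJ)/def2-SVP moves the barrier, counted from the reactant at its lowest located minimum, by 0.2 kcal/mol: the two values count as about the same; both barriers are in electronic energy in the gas phase. The last single point brings in a third functional: set against B3LYP-D3(BJ)/def2-SVP, ωB97X-D/def2-SVP//B3LYP-D3(BJ)/def2-SVP raises the barrier, counted from the reactant at its lowest located minimum, by 1.2 kcal/mol; both barriers are in electronic energy in the gas phase.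

Now for the barriers themselves, in the same order. The starting value for this closure is a barrier of 20.7 kcal/mol at B3LYP-D3(BJ)/def2-SVP in the gas phase, in electronic energy, above the reactant at its lowest located minimum. The single points begin with a barrier of 19.1 kcal/mol at B3LYP-D3(BJ)/6-31G(d)//B3LYP-D3(BJ)/def2-SVP in the gas phase, in electronic energy, above the reactant at its lowest located minimum. Next stands a barrier of 19.6 kcal/mol at B3LYP-D3(BJ)/def2-TZVP//B3LYP-D3(BJ)/def2-SVP in the gas phase, in electronic energy, above the reactant at its lowest located minimum. The second functional brings a barrier of 20.2 kcal/mol at M06-2X/6-31G(d)//B3LYP-D3(BJ)/def2-SVP in the gas phase, in electronic energy, above the reactant at its lowest located minimum. Its other basis set brings a barrier of 20.5 kcal/mol at M06-2X/6-311+G(d,p)//B3LYP-D3(BJ)/def2-SVP in the gas phase, in electronic energy, above the reactant at its lowest located minimum. The third functional closes the series with a barrier of 21.9 kcal/mol at ωB97X-D/def2-SVP//B3LYP-D3(BJ)/def2-SVP in the gas phase, in electronic energy, above the reactant at its lowest located minimum.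

Where does the product with its three-membered ring stand against the reactant at each level? The calculation starts from a -21.2 kcal/mol reaction energy at B3LYP-D3(BJ)/def2-SVP in the gas phase, in electronic energy, between the reactant and the product, each at its lowest located minimum. The first two single points give a -21.9 kcal/mol reaction energy at B3LYP-D3(BJ)/6-31G(d)//B3LYP-D3(BJ)/def2-SVP in the gas phase, in electronic energy, between the reactant and the product, each at its lowest located minimum and a -19.2 kcal/mol reaction energy at B3LYP-D3(BJ)/def2-TZVP//B3LYP-D3(BJ)/def2-SVP in the gas phase, in electronic energy, between the reactant and the product, each at its lowest located minimum. The second functional gives a -30.0 kcal/mol reaction energy at M06-2X/6-31G(d)//B3LYP-D3(BJ)/def2-SVP in the gas phase, in electronic energy, between the reactant and the product, each at its lowest located minimum and a -27.0 kcal/mol reaction energy at M06-2X/6-311+G(d,p)//B3LYP-D3(BJ)/def2-SVP in the gas phase, in electronic energy, between the reactant and the product, each at its lowest located minimum. The third functional gives a -25.6 kcal/mol reaction energy at ωB97X-D/def2-SVP//B3LYP-D3(BJ)/def2-SVP in the gas phase, in electronic energy, between the reactant and the product, each at its lowest located minimum.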